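The reactant side as drawn is a vinyl ether whose oxygen carries a propargylic methylene group; the alkyne behind that methylene ends in a difluoromethyl group. The labelled reaction is `FC(F)[C:9]#[C:4][CH2:5][O:3][CH:8]=[CH2:2]>>FC(F)[C:9]([CH2:2][CH:8]=[O:3])=[C:4]=[CH2:5]`. On the product side stand an aldehyde and an allene. One bond forms, C2-C9, and one bond breaks, O3-C5. The reacting atoms make a ring of six atoms at the transition state.

Bond by bond, the Wiberg order (IAO basis, at B3LYP-D3(BJ)/def2-SVP) at the reactant end of the path, then at the transition state, then at the product end: C2-C9 0.00, 0.43, 0.98; O3-C5 0.95, 0.77, 0.00; C8-O3 1.07, 1.26, 1.94; C5-C4 1.05, 1.17, 1.99; C2-C8 1.87, 1.47, 0.97; C4-C9 2.79, 2.29, 1.85.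

C2-C9 joins the terminal methylene carbon of the vinyl group to the alkyne carbon that bears the difluoromethyl group, and O3-C5 links the ether oxygen to the propargylic methylene carbon; among the bonds that form or break the one furthest along at the transition state is C2-C9, which forms, at 44% of its change in bond order; the one least far along is O3-C5, which breaks, at 18%. The synchronicity at the transition state is 0.59: it is counted only over the bonds that form or break (C2-C9 and O3-C5), not over those that only change their order, and 1 would mean that all of them have gone through the same share of their change in bond order. The transition state has a single imaginary frequency of 449i cm-1; of the stretching of the two forming and breaking bonds in that mode C2-C9 makes up the largest share, 94%.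

In e, and once more in the order reactant end of the path, transition state, product end, the labelled atoms bear these IAO charges, at B3LYP-D3(BJ)/def2-SVP: C2 -0.39, -0.33, -0.30; C8 0.07, 0.14, 0.27; O3 -0.32, -0.31, -0.36; C5 -0.05, -0.07, -0.32; C4 -0.02, -0.17, 0.04; C9 -0.08, -0.06, -0.07.

C4 is the alkyne carbon next to the propargylic methylene group, and in the product it is the central carbon of the allene. In the calculation, C4 is more negative at the transition state than at either end of the path: by 0.15 e than at the reactant end, by 0.21 e than at the product end. Reactant end of the path, transition state, product end: in that order, the sum of the Wiberg orders of the changing bonds that end at one atom: C4 (C5-C4 and C4-C9): 3.84, 3.46, 3.84, the transition state's the lowest of the three. Where a labelled atom with two or more changing bonds is more negative at the transition state than at either end of the path, the sum of these bonds' orders is lowest at the transition state, by 0.10 or more against both ends, in 95 of every 100 such atoms in the steps computed for this set as this one was, neither lowest nor highest by that much in 5, and highest in 0; C4 belongs to the 95 with the lowest sum at the transition state.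

For the passage of the vinyl ether through the ring of six atoms to the allenyl aldehyde, the calculation gives a 27.6 kcal/mol barrier in electronic energy above the reactant at its lowest located minimum at ωB97M-V/def2-TZVP//B3LYP-D3(BJ)/def2-SVP in the gas phase.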